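`C=CC[N+:9](=[CH2:2])[O-:1].CS[C:5]#[CH:7]`

The ring in which the bonds change holds five atoms, O1, N9, C2, C7 and C5, and it is assembled in this reaction: `C=CC[N+:9](=[CH2:2])[O-:1].CS[C:5]#[CH:7]>>C=CC[N:9]1[CH2:2][CH:7]=[C:5](SC)[O:1]1`. As drawn, from left to right, this step is a 1,3-dipolar cycloaddition of a nitrone to an alkyne. On the left stand two separate molecules. The nitrone `C=CC[N+:9](=[CH2:2])[O-:1]` has a double bond between N9 and the methylene carbon C2, and an allyl group stands on N9. N9 carries a formal positive charge and O1 a formal negative charge. The alkyne `[CH:7]#[C:5]SC` has a triple bond between C5 and C7; a methylthio group stands on C5, and C7 is the terminal carbon, with one hydrogen. On the right stands a single molecule, `C=CC[N:9]1[CH2:2][CH:7]=[C:5](SC)[O:1]1`, with no formal charge on any atom. Two bonds are new there: C2-C7 joins the methylene carbon of the nitrone to the terminal carbon of the alkyne, and O1-C5 joins the oxygen to the sulfur-bearing carbon. As drawn, no pair of atoms loses its bond outright: C2-N9 drops to a single bond, and C7-C5 drops to a double bond, which lies inside the ring. In this class two molecules become one; a reaction energy here is the product side's energy less the reactant side's, taken between the separate, relaxed molecules of the two sides; the level is B3LYP-D3(BJ)/def2-SVP in the gas phase, for geometries and harmonic frequencies too. This step's reaction energy is -51.9 kcal/mol in electronic energy and -47.9 kcal/mol with zero-point energy: a correction of +4.0 kcal/mol. The correction is a change in zero-point energy, the energy that every vibration keeps even at absolute zero: two molecules end as one, so free motion has turned into further vibrations, and the product side holds more zero-point energy. Across all classes, over 22,029 computed steps in which two molecules become one (none larger than 28 non-hydrogen atoms), the correction has a median of +4.5 kcal/mol, and four in five lie between +3.4 kcal/mol and +5.6 kcal/mol; where no class is known, add 4.5 kcal/mol to the electronic reaction energy and keep a margin of 1.1 kcal/mol. That count is mostly of cycloadditions, though, and a whole class of any kind can lie outside its margin. The 424 steps counted for this class have their median correction at +3.9 kcal/mol, and four in five of the corrections lie between +3.3 kcal/mol and +4.3 kcal/mol; this step's own correction lies inside that range. To estimate the reaction energy with zero-point energy of a further step of this class, add 3.9 kcal/mol to its electronic reaction energy and allow 0.6 kcal/mol (how far that range reaches from its median); neither margin says how accurate a reaction energy is at this level: each measures the spread of the correction. On this step the coarser rule gives -47.4 kcal/mol against -47.9 kcal/mol computed: 0.5 kcal/mol apart, inside the coarser rule's margin of 1.1 kcal/mol. The class's rule yields -51.9 kcal/mol plus 3.9 kcal/mol, that is -48.0 kcal/mol, and leaves 0.1 kcal/mol to the computed -47.9 kcal/mol: inside the class's margin of 0.6 kcal/mol; on this step the class's rule is the closer of the two.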